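The bonds to be made in `C[Si](C)(C)[CH:8]=[N+:7]=[N-:6].C1COC([C:1]#[CH:4])O1>>C[Si](C)(C)[C@H:8]1[N:7]=[N:6][CH:4]=[C:1]1C1OCCO1` are C8-C1 and N6-C4, and no bond has to break outright. C8 carries one hydrogen and the trimethylsilyl group, and it is joined to N7, which in turn is joined to the terminal N6. N7 bears the positive formal charge and N6 the negative one. On the other partner, C1 bears the five-membered ring with its two oxygens, and C4 carries the hydrogen of the alkyne.

What becomes of the bonds already there? C8-N7, drawn double, drops to a single bond, and C1-C4, drawn triple, ends up double. In the product, C8, N7, N6, C4 and C1 make up a five-membered ring. The step drawn here, read from left to right, is a 1,3-dipolar cycloaddition of a diazo compound to an alkyne.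

Where was the saddle point of this step found? The saddle point and the minima on both sides were optimised at B3LYP-D3(BJ)/def2-SVP in the gas phase, and there the reacting atoms of the saddle point form a ring of five atoms. Every other level named below is a single point on those geometries.

How far does the barrier shift when the energy of these structures is taken at another level? Energies are given in electronic energy at B3LYP-D3(BJ)/def2-SVP in the gas phase and a barrier is counted from the complex of the two partners, unless something else is named. Two of the other levels share one basis set, and the first of them carries no dispersion term. From B3LYP-D3(BJ)/def2-SVP to B3LYP/6-31G(d)//B3LYP-D3(BJ)/def2-SVP the barrier, counted from the complex of the two partners, rises by 2.4 kcal/mol; both barriers are in electronic energy in the gas phase. Its companion on that basis set carries the term. From B3LYP-D3(BJ)/def2-SVP to B3LYP-D3(BJ)/6-31G(d)//B3LYP-D3(BJ)/def2-SVP the barrier, counted from the complex of the two partners, falls by 1.4 kcal/mol; both barriers are in electronic energy in the gas phase. The remaining level changes functional and basis set at once. From B3LYP-D3(BJ)/def2-SVP to PBE0-D3(BJ)/def2-TZVP//B3LYP-D3(BJ)/def2-SVP the barrier, counted from the complex of the two partners, moves by 0.0 kcal/mol: the two values count as about the same; both barriers are in electronic energy in the gas phase.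

How high, then, is the barrier itself at each of these levels? The barrier in electronic energy above the complex of the two partners in the gas phase, always with the saddle point and the minima on both sides as optimised at B3LYP-D3(BJ)/def2-SVP, comes to 17.4 kcal/mol at B3LYP-D3(BJ)/def2-SVP, 19.8 kcal/mol at B3LYP/6-31G(d), 16.0 kcal/mol at B3LYP-D3(BJ)/6-31G(d) and 17.4 kcal/mol at PBE0-D3(BJ)/def2-TZVP.

And what lies between the two ends of the path, level by level? The level of the geometry comes first, with a reaction energy of -52.5 kcal/mol between the minima at the two ends of the path, in electronic energy at B3LYP-D3(BJ)/def2-SVP in the gas phase. Next stands a reaction energy of -51.7 kcal/mol between the minima at the two ends of the path, in electronic energy at B3LYP/6-31G(d)//B3LYP-D3(BJ)/def2-SVP in the gas phase. Then comes a reaction energy of -55.4 kcal/mol between the minima at the two ends of the path, in electronic energy at B3LYP-D3(BJ)/6-31G(d)//B3LYP-D3(BJ)/def2-SVP in the gas phase. The fourth entry is a reaction energy of -58.5 kcal/mol between the minima at the two ends of the path, in electronic energy at PBE0-D3(BJ)/def2-TZVP//B3LYP-D3(BJ)/def2-SVP in the gas phase.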